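Student: How high is the barrier when `[H]/N=[CH:2]/[O:8][C:3](=C)[C:4](=[CH2:7])C` falls apart into `C=C1CC1C` and `N=C=O`, and what does the transition state look like?

Tutor: Let me start where a forecaster started who saw only the drawings. The forecaster thought of a fragmentation in which the nitrogen-bearing end leaves as a small cumulated molecule and the carbon part closes to a small ring. The forecaster reasoned that forming this stable small molecule would be the driving part. The costly part, it reasoned, should be a hydrogen that must travel to a distant carbon while the diene unit would have to bend round into a ring. The forecaster expected the hydrogen to be somewhere midway between its two carbons, so the bond from C2 to H2 should be stretched beyond an ordinary bond to hydrogen. The forecaster expected the ring closure to trail the two breaking bonds, so the distance from C3 to C7 should still exceed that of a finished ring bond. The forecaster thought that the methyl group on C4 would help that carbon to take up the hydrogen. Nothing else, in the forecaster's view, would give electronic relief, so the barrier was expected to be large. The forecaster guessed a transition state in the middle of the path.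

Now read the drawings yourself with the labels in place: `[H]/N=[CH:2]/[O:8][C:3](=C)[C:4](C)=[CH2:7]>>C=[C:3]1[CH2:7][CH:4]1C.N=[C:2]=[O:8]`. H2 sits on C2, the carbon between the nitrogen and O8. O8 links C2 to C3, and C3 carries C4, which bears the methyl group and the methylene end C7. In the products the former H2 is on C4, so C2-H2 breaks and C4-H2 forms. O8 goes off with C2, so C3-O8 breaks. C7 is joined to C3 in the three-membered ring of the hydrocarbon, so C3-C7 forms. At the saddle point the reacting atoms form a ring of six atoms.

Take the hydrogen to begin with. The optimised structures have C2-H2 measuring 1.11 Å at the reactant end of the path and C2-H2 measuring 1.48 Å at the transition state. On this distance, the forecast of 1.40 Å for C2-H2 came out 0.08 Å too short, which counts as a hit. On its other side the hydrogen finds C4-H2 measuring 1.30 Å, against C4-H2 measuring 1.10 Å at the product end of the path.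

Next the ring bond. The saddle point shows C3-C7 measuring 2.17 Å at the transition state, and the finished ring has C3-C7 measuring 1.47 Å at the product end of the path. The blind forecast of 2.05 Å for C3-C7 at the transition state came out 0.12 Å too short, which counts as a hit. The leaving oxygen goes from C3-O8 measuring 1.39 Å at the reactant end of the path to C3-O8 measuring 2.04 Å at the transition state.

Lengths of different kinds of bond are awkward to set side by side, and bond orders serve for that. A word on definitions: charges are IAO charges and bond orders are Wiberg bond orders in the IAO basis, at B3LYP-D3(BJ)/def2-SVP. For the hydrogen transfer, C2-H2 stands at 62% of its change in bond order at the transition state, and C4-H2 stands at 57% of its change in bond order. For the two bonds at C3, C3-O8 stands at 69% of its change in bond order, while C3-C7 stands at 39% of its change in bond order. As for the sequence of these two, along the path C3-O8 changes before C3-C7. In the calculation along the path the bonds change in one stage. Over all of them, the four forming and breaking bonds have made 57% of their change in bond order on average at the transition state. Regarding the place of the saddle point on the path, the blind forecast that the transition state would be central holds: this is a central transition state.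

That leaves your question about the height. The convention comes before any energy: energies are given in electronic energy at M06-2X/def2-TZVP//B3LYP-D3(BJ)/def2-SVP in the gas phase, unless something else is named, and a barrier is counted from the minimum at the reactant end of the path. The two ends of the path are separated by a reaction energy of 3.4 kcal/mol in electronic energy between the minima at the two ends of the path at M06-2X/def2-TZVP//B3LYP-D3(BJ)/def2-SVP in the gas phase. The geometry's own method yields a barrier in electronic energy above the minimum at the reactant end of the path at B3LYP-D3(BJ)/def2-SVP in the gas phase that comes to 85.5 kcal/mol. A second functional on the same geometries returns a barrier in electronic energy above the minimum at the reactant end of the path at ωB97M-V/def2-TZVP//B3LYP-D3(BJ)/def2-SVP in the gas phase that comes to 94.4 kcal/mol. The climb that answers your question is a barrier in electronic energy above the minimum at the reactant end of the path at M06-2X/def2-TZVP//B3LYP-D3(BJ)/def2-SVP in the gas phase that comes to 94.8 kcal/mol. Set against that number, the blind forecast of 50.0 kcal/mol for the barrier in electronic energy above the minimum at the reactant end of the path at M06-2X/def2-TZVP//B3LYP-D3(BJ)/def2-SVP in the gas phase came out 44.8 kcal/mol too low.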